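What the forecaster could see was the drawn reaction, `C[O:8][C:5](C)(C)[C@H:6](O)[C:3](N)=O>>C[O:8][C@H:6](O)[C:5](C)(C)[C:3](N)=O`, with the list of bonds that change; what it could not see was any number from the calculation. The structures can be read directly. In the reactant, C5 carries the methoxy oxygen O8 and two methyl groups. Its neighbour C6 carries the hydroxyl group and C3, the carbon of the carboxamide group. In the product, O8 stands on C6, beside the hydroxyl group, and C3 stands on C5, beside the two methyl groups. Two bonds break, C5-O8 and C6-C3, and two bonds form, C5-C3 and C6-O8. These four bonds run around the atoms C3, C5, C6 and O8, so the reacting atoms form a ring of four atoms at the transition state.

The forecaster pictured a concerted double migration with no intermediate. It reasoned that a neutral reactant would offer no charge separation to ease the crossing. It also reasoned that nothing would relieve a four-centre arrangement with both migrating groups bonded to two carbons at once. The forecaster thought the lone pairs of the methoxy oxygen should let it bridge both carbons. The carbonyl of the carboxamide group was thought to accept some electron density at the bridging position. The forecaster judged that these aids should leave the barrier below that of a pure hydrocarbon exchange. Reactant and product were expected to lie close in energy, so the transition state should sit near the midpoint of the path. The forecaster expected the carbon-carbon bond that breaks to be somewhat longer there than the carbon-oxygen bond that breaks. The forecaster concluded that the transition state should be central.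

The computed path comes next. Throughout, barriers are counted from the minimum at the reactant end of the path; unless something else is named they are given in electronic energy, in the gas phase, at ωB97M-V/def2-TZVP//B3LYP-D3(BJ)/def2-SVP. The calculation arrives at a barrier of 98.3 kcal/mol in electronic energy above the minimum at the reactant end of the path at ωB97M-V/def2-TZVP//B3LYP-D3(BJ)/def2-SVP in the gas phase. The blind forecast of 60.0 kcal/mol for the barrier in electronic energy above the minimum at the reactant end of the path at ωB97M-V/def2-TZVP//B3LYP-D3(BJ)/def2-SVP in the gas phase came out 38.3 kcal/mol too low. The exchange as a whole comes with a reaction energy of -7.8 kcal/mol in electronic energy between the minima at the two ends of the path at ωB97M-V/def2-TZVP//B3LYP-D3(BJ)/def2-SVP in the gas phase. At this level, the product lies further below the reactant than the forecaster expected.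

The saddle point has a single imaginary frequency of 790i cm-1, and the path has a single stage. C6-C3 makes up 29% of the stretching of the four forming and breaking bonds in the imaginary mode, and C5-C3 makes up 26% of the stretching of the four forming and breaking bonds in the imaginary mode. Of the other two bonds, C6-O8 makes up 23% of the stretching of the four forming and breaking bonds in the imaginary mode, and C5-O8 makes up 21% of the stretching of the four forming and breaking bonds in the imaginary mode.

The geometry can now be taken bond by bond. The breaking carbon-carbon bond starts with C6-C3 measuring 1.54 Å at the reactant end of the path, and the optimised structure has C6-C3 measuring 2.22 Å at the transition state. The forecast of 2.12 Å for C6-C3 came out 0.10 Å too short, which counts as a hit. The breaking carbon-oxygen bond has the pair C5-O8 measuring 1.42 Å at the reactant end of the path and C5-O8 measuring 2.15 Å at the transition state. The forecast of 2.00 Å for C5-O8 came out 0.15 Å too short, which counts as a hit. On the forming side stand C5-C3 measuring 2.24 Å and C6-O8 measuring 2.19 Å. These two bonds end with C5-C3 measuring 1.54 Å at the product end of the path and C6-O8 measuring 1.39 Å.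

The electrons come next, and for them the bond orders are of Wiberg's kind, in the IAO basis and the charges are IAO charges, at B3LYP-D3(BJ)/def2-SVP. The migrating oxygen carries a charge of -0.39 e on O8 at the reactant end of the path, beside a charge of -0.64 e on O8 at the transition state. The carbon that receives it has a charge of 0.04 e on C6 at the reactant end of the path and a charge of 0.22 e on C6 at the transition state. The migrating carbon has a charge of 0.42 e on C3 at the reactant end of the path and a charge of 0.29 e on C3 at the transition state. The carbon that receives that group has a charge of 0.23 e on C5 at the reactant end of the path and a charge of 0.15 e on C5 at the transition state.

Of the two bonds that break, the bond order of C6-C3 at the transition state, 0.24, and that of C5-O8, 0.22, are about the same. For the two bonds that form, the bond order of C6-O8 at the transition state, 0.16, is smaller than that of C5-C3, 0.25. Progress along each bond can be read from the same quantity. C6-C3 has covered 74% of the way to its product bond order at the transition state, and C5-O8 has covered 78% of the way to its product bond order. At the transition state, C5-O8 and C6-C3 are about equally far along. On the forming side, C5-C3 has covered 27% of the way to its product bond order at the transition state, and C6-O8 has covered 15% of the way to its product bond order. On average the four forming and breaking bonds stand at 48% of their change in bond order, and the structure carries a synchronicity of 0.62 at the transition state. As to where the saddle point stands on the path, the blind forecast that the transition state would be central holds: the transition state is central.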